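`CC[C:4]#[N+:8][O-:7].O=C/[CH:3]=[CH:6]/C(F)(F)F>>CC[C:4]1=[N:8][O:7][C@H:3](C=O)[C@H:6]1C(F)(F)F`

`CC[C:4]#[N+:8][O-:7].CO/[CH:6]=[CH:3]/C=O>>CC[C:4]1=[N:8][O:7][C@H:3](C=O)[C@H:6]1OC`

The two reactions drawn here belong to one class: read from left to right, each is a 1,3-dipolar cycloaddition of a nitrile oxide to an alkene.

One change between the two structures: the group on C6 is a trifluoromethyl group in the trifluoromethyl member and a methoxy group, joined through its oxygen, in the methoxy member. Everything else is shared. The first molecule is the same in both: a nitrile oxide with an ethyl group on C4, the chain running C4, N8, O7, with a formal plus charge on N8 and a formal minus charge on O7. The second molecule has its double bond between C3 and C6, C3 carries an aldehyde group, and the two substituents are drawn trans across that bond. For both members, two bonds form: C4-C6 and O7-C3. No bond breaks outright. C6-C3 drops to a single bond, and C4-N8 drops to a double bond. The varied group sits directly on C6, an atom that gains a new bond; the aldehyde group sits on C3, the atom that takes the other one. Each product is a five-membered isoxazoline ring, neutral as drawn. Going round it: C4, N8, O7, C3, C6, and back to C4. The ethyl group stays on C4, the aldehyde group on C3 and the varied group on C6.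

Electronic energy and the gas phase apply to every barrier here; at 1.0 kcal/mol or less a gap counts as too close to call; both levels use one set of geometries, optimised at B3LYP-D3(BJ)/def2-SVP; for either member a barrier is the height above the separated molecules.

At M06-2X/def2-TZVP the calculation gives 10.8 kcal/mol for the trifluoromethyl member and 20.2 kcal/mol for the methoxy member; the gap is 9.4 kcal/mol, and the lower barrier is the trifluoromethyl member's.

At ωB97M-V/def2-TZVP one finds a barrier of 8.0 kcal/mol for the trifluoromethyl member and of 16.7 kcal/mol for the methoxy member: the two lie 8.7 kcal/mol apart, and the trifluoromethyl member has the lower barrier.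

Set against M06-2X/def2-TZVP, ωB97M-V/def2-TZVP moves the trifluoromethyl member's barrier by -2.8 kcal/mol and the methoxy member's by -3.5 kcal/mol; taken as the methoxy member's barrier less the trifluoromethyl member's, the gap is +9.4 kcal/mol at M06-2X/def2-TZVP and +8.7 kcal/mol at ωB97M-V/def2-TZVP, a move of 0.7 kcal/mol.

Across 865 counted pairs of 961 reactions in this class, the same change of level moves a barrier by 3.1 kcal/mol in the median and a pair's gap by 0.2 kcal/mol, sizes without sign; eight of ten gaps move by 0.6 kcal/mol or less; 479 of the pairs have a gap that is called at M06-2X/def2-TZVP: at ωB97M-V/def2-TZVP the order is kept in 462 of these, turned round in none and too close to call in 17; this pair is among those counted.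

Should a further pair of this class come up, take the gap at M06-2X/def2-TZVP as the estimate of the gap at ωB97M-V/def2-TZVP, usually to within 0.6 kcal/mol; a barrier by itself moves by 3.1 kcal/mol in the median, at least twice as far as a gap (0.2 kcal/mol); none of these numbers says how accurate either level is.

With 0.7 kcal/mol, the move of this pair's gap lies beyond the allowance of 0.6 kcal/mol; and the order stands: the lower barrier is the trifluoromethyl member's at M06-2X/def2-TZVP and at ωB97M-V/def2-TZVP.

How often such an estimate holds was counted on some computed cases of the class; for further cases it may hold less often.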